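Study note on one step. The forecaster saw the structures, the bonds that change, the level and the medium; it saw no number of the calculation. The step as drawn: `O=[C:8]1[O:4][C@@H:6]2[CH:11]=[CH:1][C@@:7]1(F)[CH:10]=[C:5]2C(F)F>>O=[C:8]=[O:4].FC(F)[c:5]1[cH:6][cH:11][cH:1][c:7](F)[cH:10]1`. As drawn, from left to right, this step is a retro-Diels-Alder loss of carbon dioxide from the bicyclic adduct of a 2-pyrone and an alkyne.

Reading the left side first. C8 carries the carbonyl oxygen and is bonded to O4 and to C7. O4 is bonded to C6, so this lactone unit bridges C6 and C7. C7 bears the fluorine, and C5, next to C6, bears the difluoromethyl group. The drawn double bonds of the ring are C1-C11 and C10-C5. C7-C8 breaks and C6-O4 breaks, the bridge leaves as carbon dioxide, and the carbons C5, C6, C11, C1, C7 and C10 remain as the ring of the product.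

From these structures the forecaster reasoned that the new benzene ring should lower the barrier compared with a saturated bicyclic lactone. It reasoned that two bonds would still have to stretch considerably. The forecaster guessed a value for the barrier from that balance. The forecaster thought that the fluorine on C7 and the developing conjugation should make C7-C8 the more labile bond. It expected C6-O4 to be the stronger bond, and it expected a clear stretch in each at the saddle point, with the carbon-carbon distance the longer one. The forecaster expected a large driving force from carbon dioxide and the new ring. It concluded that the transition state would be geometrically central all the same.

Energy next. Unless something else is named, an energy here is an electronic energy at PBE0-D3(BJ)/def2-TZVP on geometries from B3LYP-D3(BJ)/def2-SVP in the gas phase, and a barrier is counted from the reactant at its lowest located minimum. On the geometries optimised at B3LYP-D3(BJ)/def2-SVP, the saddle point's and those of the minima on both sides, the barrier in electronic energy above the reactant at its lowest located minimum in the gas phase comes to 13.8 kcal/mol at B3LYP-D3(BJ)/def2-SVP, 18.7 kcal/mol at M06-2X/6-311+G(d,p), 18.9 kcal/mol at ωB97X-D/def2-SVP, 17.9 kcal/mol at ωB97X-D/def2-TZVP and 16.3 kcal/mol at PBE0-D3(BJ)/def2-TZVP. The blind forecast of 27.0 kcal/mol for the barrier in electronic energy above the reactant at its lowest located minimum at PBE0-D3(BJ)/def2-TZVP//B3LYP-D3(BJ)/def2-SVP in the gas phase lies 10.7 kcal/mol over the calculated value. For the whole step the calculation has a reaction energy of -48.6 kcal/mol in electronic energy between the separate, relaxed molecules of the two sides at PBE0-D3(BJ)/def2-TZVP//B3LYP-D3(BJ)/def2-SVP in the gas phase. A check on the medium comes next. Going from the gas phase to the SMD (solvation model based on density) continuum model of acetonitrile at B3LYP-D3(BJ)/def2-SVP, in electronic energy, moves the barrier, counted from the reactant at its lowest located minimum, by 0.2 kcal/mol, which counts as about the same. Going from the gas phase to the SMD (solvation model based on density) continuum model of toluene at B3LYP-D3(BJ)/def2-SVP, in electronic energy, moves the barrier, counted from the reactant at its lowest located minimum, by 0.2 kcal/mol, which counts as about the same.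

Now the geometry of the two breaking bonds. The carbon-carbon bond shows C7-C8 measuring 1.56 Å at the reactant end of the path and C7-C8 measuring 1.79 Å at the transition state. The forecast of 2.30 Å for C7-C8 is 0.51 Å longer than the calculated value. The carbon-oxygen bond comes next, with C6-O4 measuring 1.47 Å at the reactant end of the path and C6-O4 measuring 1.88 Å at the transition state. The forecast of 2.05 Å for C6-O4 is 0.17 Å longer than the calculated value. The guess that the carbon-carbon distance would be the longer one does not hold.

How far have the bonds come at the saddle point? Charges are IAO charges and bond orders are Wiberg bond orders in the IAO basis, at B3LYP-D3(BJ)/def2-SVP. Along the path the bonds change in one stage. The bond order of C7-C8 at the transition state, 0.59, is larger than that of C6-O4, 0.48. The two drawn ring double bonds show a bond order of 1.71 for C1-C11 at the transition state and a bond order of 1.67 for C10-C5. The departing carbon dioxide unit shows a bond order of 1.39 for O4-C8. The bridge oxygen carries a charge of -0.33 e on O4 at the reactant end of the path and then a charge of -0.39 e on O4 at the transition state. C7-C8 has made 32% of its change in bond order, and C6-O4 has made 46% of its change in bond order. The guess that C7-C8 would be the more labile bond does not hold: C6-O4 is further broken at the saddle point. On average the two breaking bonds stand at 39% of their change in bond order. The blind forecast that the transition state would be central does not hold: the saddle point is early.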